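`c1cc(-c2ccoc2)[n:1][c:5]([N:6]=[N+:2]=[N-:9])c1>>c1cc(-c2ccoc2)[n:1]2[n:9][n:2][n:6][c:5]2c1`

`CC(=O)OCc1ccc[c:5]([N:6]=[N+:2]=[N-:9])[n:1]1>>CC(=O)OCc1ccc[c:5]2[n:6][n:2][n:9][n:1]12`

Each of the two reactions drawn here, read from left to right, is an azide-tetrazole ring closure.

One group separates the 3-furyl member from the acetoxymethyl member, and it stands on the ring carbon bonded to N1 other than C5, next to an atom that gains a bond. In the 3-furyl member this carbon carries a five-membered furan ring, joined through a furan carbon that has no bond to the furan oxygen. In the acetoxymethyl member it carries a methylene group, and that methylene is bonded to the single-bonded oxygen of an acetate ester. The rest of each reactant is the same: a six-membered pyridine ring with N1 as its nitrogen and, on the neighbouring C5, an azide chain of three nitrogens, with N6 bonded to C5, N2 in the middle and N9 at the end. In both reactions one new bond forms, N1-N9, and no bond is drawn as breaking. C5-N6 gains double-bond character. Each product is a bicycle: a five-membered tetrazole ring of N1, N9, N2, N6 and C5, fused to the six-membered ring through the N1-C5 bond. The varied group stays unchanged on its carbon.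

The numbers compared are barriers at B3LYP-D3(BJ)/def2-SVP in the gas phase; the two barriers have one kind of zero: the reactant at its lowest located minimum; at 1.0 kcal/mol or less a gap counts as too close to call; one set of geometries, from B3LYP-D3(BJ)/def2-SVP, serves both kinds of energy, and the harmonic frequencies come from there too; 298.15 K and 1 atm, ideal gas, are the conditions of the free energies.

In electronic energy the barrier is 19.6 kcal/mol for the 3-furyl member and 20.6 kcal/mol for the acetoxymethyl member: the two lie 1.0 kcal/mol apart, too close to call.

For the 3-furyl member the barrier in free energy is 20.1 kcal/mol, for the acetoxymethyl member it is 21.3 kcal/mol; the 3-furyl member's is the lower by 1.2 kcal/mol.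

From electronic energy to free energy the 3-furyl member's barrier moves by +0.5 kcal/mol and the acetoxymethyl member's by +0.7 kcal/mol; with its sign, as the acetoxymethyl member's barrier less the 3-furyl member's, the gap reads +1.0 kcal/mol and then +1.2 kcal/mol: a move of 0.2 kcal/mol.

For the 424 pairs counted in this class, which 368 reactions make up, a single barrier moves by a median of 0.3 kcal/mol, the gap of a pair by a median of 0.1 kcal/mol, signs left aside; eight of ten gaps keep within 0.3 kcal/mol; where the gap is called in electronic energy, in 82 pairs, the order holds in free energy in 79, turns in none and is too close to call in 3; this pair is among those counted.

When a further pair of the class is taken up, take the gap in electronic energy as the estimate of the gap in free energy, usually to within 0.3 kcal/mol; the barriers themselves move at least twice as far: 0.3 kcal/mol in the median against 0.1 kcal/mol; the 0.3 kcal/mol comes from the spread of the gaps' moves and holds nothing of the error of the harmonic treatment.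

This pair's own move of the gap, 0.2 kcal/mol, lies within the 0.3 kcal/mol of eight in ten; the order of the two is too close to call in electronic energy and called in free energy, with the 3-furyl member the lower.

How often such an estimate holds was counted on some computed cases of the class; for further cases it may hold less often.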